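In `CC[C:7](=O)[O:9]/[C:3](C)=[N:8]/c1cccnc1>>CC[C:7](=O)[N:8](c1cccnc1)[C:3](C)=[O:9]`, the new bond N8-C7 has to form and the bond O9-C7 has to break. Read from the structures, the carbonyl carbon C7 starts on O9 and ends on N8, keeping its doubly bonded oxygen and its ethyl group. In the reactant, N8 and C7 are linked through C3 and O9, so the group moves within one molecule. C3 carries a methyl group on both sides of the arrow. C3-O9 rises to a double bond, and C3-N8 drops to a single bond. N8 keeps the pyridine ring and in the product carries three carbon substituents: C7, C3 and a ring carbon.

The step drawn here, read from left to right, is a Mumm rearrangement.

How high is the saddle point between these two structures? From which minimum is its height counted, and how far does the number move with the level of theory and with a continuum solvent? One saddle point can carry several correct numbers, each tied to a zero, a level and a medium. For the energies that come next, here the level is ωB97M-V/def2-TZVP//B3LYP-D3(BJ)/def2-SVP in the gas phase, energies are told in electronic energy and a barrier is measured from the reactant at its lowest located minimum, save where something else is named. Counted that way, the calculation gives the step a 19.7 kcal/mol barrier in electronic energy above the reactant at its lowest located minimum at ωB97M-V/def2-TZVP//B3LYP-D3(BJ)/def2-SVP in the gas phase.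

The path itself begins at a minimum of its own, and that starting point yields an 18.1 kcal/mol barrier in electronic energy above the minimum at the reactant end of the path at ωB97M-V/def2-TZVP//B3LYP-D3(BJ)/def2-SVP in the gas phase.

The level of theory comes next, on unchanged geometries. The barrier in electronic energy above the reactant at its lowest located minimum in the gas phase, always with the saddle point and the minima on both sides as optimised at B3LYP-D3(BJ)/def2-SVP, comes to 17.3 kcal/mol at B3LYP-D3(BJ)/def2-SVP, 17.0 kcal/mol at B3LYP-D3(BJ)/def2-TZVP, 22.2 kcal/mol at M06-2X/def2-TZVP and 19.7 kcal/mol at ωB97M-V/def2-TZVP. What does each change amount to, set against the level at which the geometries were optimised? A change of basis set alone is the first comparison: going from B3LYP-D3(BJ)/def2-SVP to B3LYP-D3(BJ)/def2-TZVP//B3LYP-D3(BJ)/def2-SVP, in electronic energy in the gas phase, moves the barrier, counted from the reactant at its lowest located minimum, by 0.3 kcal/mol: the two values count as about the same. A change of functional and basis set is the second: going from B3LYP-D3(BJ)/def2-SVP to M06-2X/def2-TZVP//B3LYP-D3(BJ)/def2-SVP, in electronic energy in the gas phase, raises the barrier, counted from the reactant at its lowest located minimum, by 4.9 kcal/mol.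

The last question concerns a surrounding medium. Each of two solvents enters through two continuum models. For the first solvent, at B3LYP-D3(BJ)/def2-SVP, in electronic energy, a conductor-like polarizable continuum model of acetonitrile in place of the gas phase moves the barrier, counted from the reactant at its lowest located minimum, by 0.5 kcal/mol: the two values count as about the same. Its second model stands apart: at B3LYP-D3(BJ)/def2-SVP, in electronic energy, the SMD (solvation model based on density) continuum model of acetonitrile in place of the gas phase lowers the barrier, counted from the reactant at its lowest located minimum, by 1.1 kcal/mol. For the other solvent, at B3LYP-D3(BJ)/def2-SVP, in electronic energy, a conductor-like polarizable continuum model of toluene in place of the gas phase moves the barrier, counted from the reactant at its lowest located minimum, by 0.3 kcal/mol: the two values count as about the same. Its second model again stands apart: at B3LYP-D3(BJ)/def2-SVP, in electronic energy, the SMD (solvation model based on density) continuum model of toluene in place of the gas phase lowers the barrier, counted from the reactant at its lowest located minimum, by 1.3 kcal/mol.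

What remains is where the step leads, at the product with three carbon substituents on N8.

The step has a -14.6 kcal/mol reaction energy in electronic energy between the minima at the two ends of the path at B3LYP-D3(BJ)/def2-SVP in the gas phase.

The path closes with a -13.1 kcal/mol reaction energy in electronic energy between the minima at the two ends of the path at ωB97M-V/def2-TZVP//B3LYP-D3(BJ)/def2-SVP in the gas phase.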